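`c1ccc([C:8]#[N+:6][S-:1])cc1.CS(=O)(=O)/[CH:4]=[CH:5]/C`

Two bonds have to be made, C8-C5 and S1-C4, in the reaction `c1ccc([C:8]#[N+:6][S-:1])cc1.CS(=O)(=O)/[CH:4]=[CH:5]/C>>CS(=O)(=O)[C@@H:4]1[S:1][N:6]=[C:8](c2ccccc2)[C@H:5]1C`. No bond breaks as drawn. C8-N6 is drawn triple on the left and double on the right, and C5-C4, the double bond of the alkene, drops to a single bond. In the nitrile sulfide the chain runs S1, N6, C8, with a formal negative charge on S1 and a formal positive charge on N6, and C8 carries the phenyl ring. In the alkene, C4 carries the methylsulfonyl group and C5 the methyl group, and each of the two also bears one hydrogen. Both ends of the chain find a partner: S1 goes to C4 and C8 to C5, so a ring closes. S1 and N6 remain neighbours in that ring. As drawn, the ring of the product has five members, with a nitrogen and a sulfur side by side.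

As drawn, from left to right, this step is a 1,3-dipolar cycloaddition of a nitrile sulfide to an alkene.

The path from these structures to that ring is what has to be followed, and it takes two kinds of number. Unless something else is named, barriers are counted from the complex of the two partners and given in electronic energy, in the gas phase, at B3LYP-D3(BJ)/def2-SVP. By bond order is meant the Wiberg bond order in the IAO basis. How far apart stand C8 and C5, and S1 and C4, at a point on the climb, and how high is the energy there? At 25% of the stretch of the path in which the bonds change, the electronic energy at B3LYP-D3(BJ)/def2-SVP in the gas phase is 15.1 kcal/mol above the complex of the two partners, with C8-C5 at 2.38 Å (bond order 0.15), S1-C4 at 2.74 Å (0.16).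

The next landmark on the way is the saddle point between the two ends. Where does the transition state lie? The transition state comes at 40% of the stretch of the path in which the bonds change.

How high is that saddle point? The calculation gives a barrier that comes to 16.9 kcal/mol in electronic energy above the complex of the two partners at B3LYP-D3(BJ)/def2-SVP in the gas phase. Beside it stands a barrier that comes to 18.4 kcal/mol in electronic energy above the complex of the two partners at ωB97M-V/def2-TZVP//B3LYP-D3(BJ)/def2-SVP in the gas phase.

How far have the two forming bonds come at that saddle point? Early or late is judged here by the bond orders: on average the two forming bonds have come 31% of their way at the transition state (early under 40%, late over 60%), which makes it early; the place on the way, in per cent of the stretch, is a second measure. The path has a single stage.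

The atoms to watch remain C8 and C5, S1 and C4. What do their distances look like beyond the transition state, and where does the energy stand there? At 75% of the stretch of the path in which the bonds change, the electronic energy at B3LYP-D3(BJ)/def2-SVP in the gas phase is 1.8 kcal/mol below the complex of the two partners, with C8-C5 at 1.67 Å (bond order 0.85), S1-C4 at 2.34 Å (0.72). At 75% of that stretch the path is not yet at its end: the energy there lies 26.7 kcal/mol above the minimum at the product end of the path. The step as a whole has a reaction energy that comes to -28.5 kcal/mol in electronic energy between the minima at the two ends of the path at B3LYP-D3(BJ)/def2-SVP in the gas phase. With the geometries unchanged, a better level, ωB97M-V/def2-TZVP, gives this step a reaction energy of -38.9 kcal/mol.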